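Structures first: `COC[C:1]#[N+:3][C-:4](C)[C:9](C)=[O:7]>>COC[c:1]1[n:3][c:4](C)[c:9](C)[o:7]1`. On the left, C1 carries a methoxymethyl group and sits in a triple bond to N3, which has the formal plus charge. N3 is joined to C4, which has the formal minus charge and a methyl group of its own. C4 is joined to C9, and C9 carries another methyl group and a double bond to O7. So C1 and O7 are the two ends of an open chain of five atoms: C1, N3, C4, C9, O7.

As drawn, from left to right, this step is a ring closure of a C-acyl nitrile ylide to an oxazole.

As drawn, C1-O7 forms and nothing comes off the skeleton, so the chain closes up. The ring in the product has five atoms. The methoxymethyl group ends up on the ring carbon between nitrogen and oxygen, and the methyl groups stay on C4 and C9.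

Things to settle: How are the two ends of the new bond charged at the start, and does that shift on the way to the transition state? How far apart are they there? How much of the new bond exists by then, and what have C1-N3, C4-C9 and C9-O7 done meanwhile? How high is the climb, and where does the step end?

Charges are IAO charges and bond orders are Wiberg bond orders in the IAO basis, at B3LYP-D3(BJ)/def2-SVP. At the carbon end, the calculation starts from a charge of 0.00 e on C1 at the reactant end of the path and arrives at a charge of 0.09 e on C1 at the transition state. At the oxygen end, the same two points carry a charge of -0.45 e on O7 at the reactant end of the path and a charge of -0.46 e on O7 at the transition state.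

Now the geometry of the new bond. The optimised structure has C1-O7 at 2.40 Å, and the closed ring has C1-O7 at 1.36 Å at the product end of the path. In terms of bonding, the picture at the top of the path includes C1-O7 with a bond order of 0.20 at the transition state. C1-O7 has covered 13% of the way to its product bond order. Around the ring the calculation has C1-N3 with a bond order of 2.07, C4-C9 with a bond order of 1.17 and C9-O7 with a bond order of 1.63. This is an early transition state. Along the path the bonds change in one stage.

Now the climb and the end point. The level is M06-2X/def2-TZVP//B3LYP-D3(BJ)/def2-SVP in the gas phase, the energies are given in electronic energy and a barrier is counted from the minimum at the reactant end of the path, unless something else is named. The calculation gives a barrier that comes to 4.6 kcal/mol in electronic energy above the minimum at the reactant end of the path at M06-2X/def2-TZVP//B3LYP-D3(BJ)/def2-SVP in the gas phase. For the whole step there is a reaction energy that comes to -45.8 kcal/mol in electronic energy between the minima at the two ends of the path at M06-2X/def2-TZVP//B3LYP-D3(BJ)/def2-SVP in the gas phase.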